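`C[C:8](=[CH2:1])[C-:6](c1cccc(Cl)c1)[N+:4](C)=[CH2:7]>>C[C:8]1=[C:6](c2cccc(Cl)c2)[N:4](C)[CH2:7][CH2:1]1`

`CCC[C-:6]([C:8](C)=[CH2:1])[N+:4](C)=[CH2:7]>>CCC[C:6]1=[C:8](C)[CH2:1][CH2:7][N:4]1C`

As drawn, from left to right, either reaction is a 1,5-electrocyclisation of a C-vinyl azomethine ylide.

What stays the same in the 3-chlorophenyl member and the propyl member is a chain of five atoms: C1, C8, C6, N4, C7. C1 is a terminal methylene carbon, double-bonded to C8, and C8 carries a methyl group. C8 is singly bonded to C6, which bears the formal negative charge. C6 is bonded to N4, which bears the formal positive charge, carries a methyl group of its own and is double-bonded to the methylene carbon C7. The two ends of the chain join: C7-C1 forms, and it is the one new bond. No bond breaks. In the same step C6-C8 rises to a double bond, N4-C7 drops to a single bond, and C8-C1 drops to a single bond. The one group that differs sits on C6: the 3-chlorophenyl member has a 3-chlorophenyl ring there, the propyl member a straight propyl chain. C6 is neither end of the new bond; it stands two bonds from C1 and two from C7. Each product is an uncharged five-membered ring of N4, C7, C1, C8 and C6, with its double bond between C6 and C8, methyl groups on N4 and C8, and the varied group on C6.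

The numbers compared are electronic energies at B3LYP-D3(BJ)/def2-SVP; either member's barrier starts from the reactant at its lowest located minimum; no structure is optimised anew in the solvent model: the geometries are the gas-phase ones; no lower barrier is named where the two lie within 1.0 kcal/mol. In the gas phase one finds a barrier of 11.1 kcal/mol for the 3-chlorophenyl member and of 8.8 kcal/mol for the propyl member; the propyl member's is the lower by 2.3 kcal/mol. In a conductor-like polarizable continuum model of toluene the calculation gives 10.9 kcal/mol for the 3-chlorophenyl member and 8.3 kcal/mol for the propyl member; between the two lies a gap of 2.6 kcal/mol, the propyl member being the lower. With the change of medium the 3-chlorophenyl member's barrier moves by -0.2 kcal/mol and the propyl member's by -0.5 kcal/mol; the gap, the propyl member's barrier less the 3-chlorophenyl member's, goes from -2.3 kcal/mol to -2.6 kcal/mol: a move of 0.3 kcal/mol. With 141 pairs of 99 reactions of this class counted, barriers move by 0.2 kcal/mol in the median, gaps by 0.2 kcal/mol, each taken without its sign; in eight of ten pairs the gap moves by 0.5 kcal/mol at most; counted over the 72 pairs whose gap is called in the gas phase: the same order in the conductor-like model of toluene in 62, the other order in none, too close to call in 10; this pair is among those counted. Turning to a further pair of the class, the gap in the gas phase stands for the gap in the conductor-like model of toluene, give or take 0.5 kcal/mol in eight cases of ten; the barriers themselves move no further in this class: 0.2 kcal/mol in the median against 0.2 kcal/mol; how true the continuum model is lies outside these numbers. For this pair the gap's move is 0.3 kcal/mol: within the 0.5 kcal/mol that covers eight cases of ten; the propyl member has the lower barrier in the gas phase and in the conductor-like model of toluene alike: the order holds.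

How often such an estimate holds was counted on some computed cases of the class; for further cases it may hold less often.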